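How do these two molecules join into one ring, and where on the way does the transition state lie?

Start at the reactant end of the path, with the reaction as drawn: `[CH:7]#[N+:3][S-:2].C[C:9](C)=[CH:4]c1ccoc1>>C[C:9]1(C)[CH:7]=[N:3][S:2][C@H:4]1c1ccoc1`. As drawn, from left to right, this step is a 1,3-dipolar cycloaddition of a nitrile sulfide to an alkene.

On the left stand two separate molecules. In `[CH:7]#[N+:3][S-:2]`, C7 carries one hydrogen and a triple bond to N3, and N3, with a formal positive charge, is joined to S2, with a formal negative charge. In `C[C:9](C)=[CH:4]c1ccoc1`, C9 carries two methyl groups and a double bond to C4, and C4 carries one hydrogen and a furan ring.

Now compare the right side. The product `C[C:9]1(C)[CH:7]=[N:3][S:2][C@H:4]1c1ccoc1` holds a five-membered ring. Going round it, S2 is joined to N3, N3 to C7, C7 to C9, C9 to C4, and C4 back to S2. On the right both formal charges are gone. Two bonds form: C7-C9 and S2-C4. C9-C4 drops to a single bond. C7-N3, drawn triple on the left, is drawn double on the right. The two methyl groups stay on C9 and the furan ring stays on C4. The hydrogen on C7 stays there as well, and S2 keeps its link to N3. So the atoms to follow are C7 and C9, and S2 and C4.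

Unless something else is named, an energy here is an electronic energy at B3LYP-D3(BJ)/def2-SVP in the gas phase, and a barrier is counted from the complex of the two partners. By bond order is meant the Wiberg bond order in the IAO basis. Take the distances C7-C9 and S2-C4: 3% into the stretch of the path in which the bonds change, the electronic energy at B3LYP-D3(BJ)/def2-SVP in the gas phase stands at 9.4 kcal/mol above the complex of the two partners; C7-C9 is 2.55 Å long (bond order 0.07), S2-C4 is 3.11 Å long (0.06).

Where does the transition state lie? The transition state lies at 21% of the stretch of the path in which the bonds change. For that transition state the calculation finds a barrier of 13.2 kcal/mol in electronic energy above the complex of the two partners at B3LYP-D3(BJ)/def2-SVP in the gas phase. Beside it stands a barrier of 17.3 kcal/mol in electronic energy above the complex of the two partners at ωB97M-V/def2-TZVP//B3LYP-D3(BJ)/def2-SVP in the gas phase.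

How far have the bond changes come at the transition state? Judged by how far the bond changes have come at the transition state, 25% on average (under 40% early, over 60% late), the transition state is early; the per cent of the stretch says where it lies on the way, which is another measure. Along the path the bonds change in one stage.

Do the two new bonds change together or one after the other? Along the path S2-C4 lags behind C7-C9. In numbers, C7-C9 is half changed at 31% of the stretch of the path in which the bonds change, and S2-C4 is half changed at 46% of that stretch.

Now look again at C7-C9 and S2-C4: 76% into the stretch of the path in which the bonds change, the electronic energy at B3LYP-D3(BJ)/def2-SVP in the gas phase stands at 15.1 kcal/mol below the complex of the two partners; C7-C9 is 1.55 Å long (bond order 0.93), S2-C4 is 2.43 Å long (0.68).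

At 76% of that stretch the path is not yet at its end: the energy there lies 21.2 kcal/mol above the minimum at the product end of the path. For the step, the calculation gives a reaction energy of -36.3 kcal/mol in electronic energy between the minima at the two ends of the path at B3LYP-D3(BJ)/def2-SVP in the gas phase. With the geometries unchanged, a better level, ωB97M-V/def2-TZVP, gives this step a reaction energy of -46.0 kcal/mol.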